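Bonds to make in `N#C[C:3]#[N+:7][O-:2].CCS(=O)(=O)[C:6]#[N:8]>>CCS(=O)(=O)[c:6]1[o:2][n:7][c:3](C#N)[n:8]1`: C3-N8 and O2-C6. Every bonded pair of atoms on the left stays bonded on the right, so the list of bonds to break is empty. As drawn, from left to right, this step is a 1,3-dipolar cycloaddition of a nitrile oxide to a cyano group. Partner A is `N#C[C:3]#[N+:7][O-:2]`, which bears O2, C3 and N7, and partner B is `CCS(=O)(=O)[C:6]#[N:8]`, which bears C6 and N8.

What sits on the reacting atoms? C3 carries a cyano group of its own, which stands untouched in the product, and C6 carries the ethylsulfonyl group. The product ring has five atoms, running O2, N7, C3, N8, C6. The old bonds N7-O2, C3-N7 and N8-C6 all end up inside that ring.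

Open questions: how long are C3-N8 and O2-C6 at the saddle point, how far has each come, and what do the three old bonds look like there? How high is the climb, and where does the step end?

The optimised saddle point, a ring of five reacting atoms, has C3-N8 at 2.02 Å and O2-C6 at 2.26 Å at the transition state, with a single imaginary frequency of 419i cm-1. The charges are IAO charges and the bond orders are of Wiberg's kind, in the IAO basis, at B3LYP-D3(BJ)/def2-SVP. On that scale the new bonds carry a bond order of 0.32 for C3-N8 at the transition state and a bond order of 0.21 for O2-C6. The three old bonds carry a bond order of 1.42 for N7-O2, a bond order of 2.01 for C3-N7 and a bond order of 2.62 for N8-C6. C3-N8 has covered 27% of the way to its product bond order, and O2-C6 has covered 18% of the way to its product bond order. Where does that put the saddle point between the two ends? On average the two forming bonds stand at 22% of their change in bond order, and this is an early transition state. As for the sequence, along the path C3-N8 changes before O2-C6, and the path has a single stage.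

Now the energies: here the level is ωB97M-V/def2-TZVP//B3LYP-D3(BJ)/def2-SVP in the gas phase, energies are told in enthalpy and a barrier is measured from the complex of the two partners, save where something else is named. How high is the climb? The calculation gives a 17.3 kcal/mol barrier at ωB97M-V/def2-TZVP//B3LYP-D3(BJ)/def2-SVP in the gas phase, in enthalpy, above the complex of the two partners.

What does it cost to bend each partner into shape? The electronic distortion energy of partner A at B3LYP-D3(BJ)/def2-SVP in the gas phase, 22.3 kcal/mol, is larger than that of partner B, 2.9 kcal/mol. How do those costs balance against the attraction between the bent partners? The 22.3 kcal/mol of electronic energy to distort partner A, the 2.9 kcal/mol of electronic energy to distort partner B and the electronic interaction energy of -14.7 kcal/mol between them add up to the barrier of 10.5 kcal/mol in electronic energy above the separated molecules at B3LYP-D3(BJ)/def2-SVP in the gas phase. Which direction of electron flow do the frontier orbitals offer? The gap from the HOMO of partner A to the LUMO of partner B at B3LYP-D3(BJ)/def2-SVP, 7.2 eV, is larger than the gap from the HOMO of partner B to the LUMO of partner A at B3LYP-D3(BJ)/def2-SVP, 6.8 eV.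

Where does the step end? The whole step comes to a -52.0 kcal/mol reaction energy at ωB97M-V/def2-TZVP//B3LYP-D3(BJ)/def2-SVP in the gas phase, in enthalpy, between the minima at the two ends of the path.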